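What barrier does `C[CH3:1].[H]/[N:7]=[C:4](\N)[C:8](C)=[C:9]=C>>C=[C:9]([C:8](C)=[C:4](N)[NH2:7])[CH2:1]C` have in two kinds of calculation on one set of geometries, where does it stand among its class, and what do I allow for on a next step?

Two bonds have to be made, C1-C9 and N7-H1, and one has to be broken, C1-H1. The steps of one class all share one pattern of changing bonds between the same elements; in this step a carbon-carbon bond forms, a hydrogen-nitrogen bond forms, a carbon-hydrogen bond breaks, a carbon-carbon single bond becomes a double bond, a carbon-carbon double bond becomes a single bond and a carbon-nitrogen double bond becomes a single bond; the members are steps that start from two molecules, taken from a public data set and computed anew. The sorting looks at the changing bonds and at which of them share an atom, at nothing beyond in the molecules; the members hold up to 9 non-hydrogen atoms.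

Now the molecules. One is ethane, and C1 is one of its two carbons: it bears a methyl group and three hydrogens, H1 among them. The other molecule joins an amidine to an allene. C4 is the amidine carbon: it bears an amino group, a double bond to N7 and a single bond to C8. N7 carries one hydrogen. C8, at one end of the allene, bears a methyl group and a double bond to C9. C9, the centre of the allene, is double-bonded as well to a terminal methylene group. Three bonds change their order: C4-N7 drops to a single bond, C4-C8 rises to a double bond and C8-C9 drops to a single bond. At the saddle point C1, H1, N7, C4, C8 and C9 form a ring of six atoms. In the product N7 is an amino group carrying the former H1, C4 bears two amino groups and a double bond to C8, and C9 carries an ethyl group, attached through C1, beside its methylene group.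

The geometries come from B3LYP-D3(BJ)/def2-SVP; the barriers, electronic energies in the gas phase, count from the separated molecules. At B3LYP-D3(BJ)/def2-SVP this step's barrier is 44.8 kcal/mol, at ωB97M-V/def2-TZVP 51.8 kcal/mol: a move by +7.0 kcal/mol. The 51 steps of its class computed alike show +7.4 kcal/mol in the median for that change, eight of ten between +6.2 kcal/mol and +9.9 kcal/mol: this step lies inside that span. For a next step computed alike expect the barrier at ωB97M-V/def2-TZVP within 2.5 kcal/mol of its barrier at B3LYP-D3(BJ)/def2-SVP plus the class's median: it held in eight of ten or more of these steps. With nothing added this step's barriers at B3LYP-D3(BJ)/def2-SVP and at ωB97M-V/def2-TZVP lie 7.0 kcal/mol apart; with the median added the sum reads 52.2 kcal/mol and misses by 0.4 kcal/mol: within the allowance. The 51 steps counted include this step.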